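What is the barrier of the step `[CH3:6][OH:8].C1CC1[N:2]=[CH2:1]>>[CH2:6]=[O:8].C1CC1[NH:2][CH3:1]`, and which numbers can be quoted for its one saddle point?

Two bonds have to form, H6-C1 and H8-N2, and two have to break, H6-C6 and O8-H8. In the same step, C6-O8 rises to a double bond and C1-N2 drops to a single bond. Read from the drawing, H6 passes from C6 to C1 and H8 passes from O8 to N2. The imine carries a three-membered ring, and none of these bonds lies in it. As drawn, from left to right, this step is an uncatalysed transfer of two hydrogens from an alcohol to an imine.

How high does the saddle point stand above the separated alcohol and imine? What happens to that height from one kind of energy to the next? What happens from one level to the next, and what does a continuum medium do to it? Where does the step end?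

The level is ωB97M-V/def2-TZVP//B3LYP-D3(BJ)/def2-SVP in the gas phase and the energies are given in electronic energy, unless something else is named; a barrier is counted from the separated molecules. On this basis the step has a barrier in electronic energy above the separated molecules at ωB97M-V/def2-TZVP//B3LYP-D3(BJ)/def2-SVP in the gas phase that comes to 32.1 kcal/mol.

Zero-point energy comes in next, and the step stands at a barrier in electronic energy with zero-point energy above the separated molecules at ωB97M-V/def2-TZVP//B3LYP-D3(BJ)/def2-SVP in the gas phase that comes to 30.7 kcal/mol. Seen as a shift, going from electronic energy to electronic energy with zero-point energy at B3LYP-D3(BJ)/def2-SVP in the gas phase lowers the barrier, counted from the separated molecules, by 1.4 kcal/mol. The enthalpy of activation is the difference in enthalpy between the saddle point and the separated molecules. In this kind of energy the step has a barrier in enthalpy above the separated molecules at ωB97M-V/def2-TZVP//B3LYP-D3(BJ)/def2-SVP in the gas phase that comes to 29.6 kcal/mol. As a shift, going from electronic energy to enthalpy at B3LYP-D3(BJ)/def2-SVP in the gas phase lowers the barrier, counted from the separated molecules, by 2.5 kcal/mol.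

Free energy brings a barrier in free energy (harmonic, 1 atm) above the separated molecules at ωB97M-V/def2-TZVP//B3LYP-D3(BJ)/def2-SVP in the gas phase that comes to 42.2 kcal/mol. Here too, going from electronic energy to free energy (harmonic, 1 atm) at B3LYP-D3(BJ)/def2-SVP in the gas phase raises the barrier, counted from the separated molecules, by 10.1 kcal/mol. The treatment of the low modes then brings a barrier in free energy (low modes after Grimme, 1 atm) above the separated molecules at ωB97M-V/def2-TZVP//B3LYP-D3(BJ)/def2-SVP in the gas phase that comes to 42.7 kcal/mol. Again, going from electronic energy to free energy (low modes after Grimme, 1 atm) at B3LYP-D3(BJ)/def2-SVP in the gas phase raises the barrier, counted from the separated molecules, by 10.6 kcal/mol. A change of standard state brings a barrier in free energy (harmonic, 1 M) above the separated molecules at ωB97M-V/def2-TZVP//B3LYP-D3(BJ)/def2-SVP in the gas phase that comes to 40.3 kcal/mol. As a shift, going from electronic energy to free energy (harmonic, 1 M) at B3LYP-D3(BJ)/def2-SVP in the gas phase raises the barrier, counted from the separated molecules, by 8.2 kcal/mol. The same change, with the low modes treated as before, brings a barrier in free energy (low modes after Grimme, 1 M) above the separated molecules at ωB97M-V/def2-TZVP//B3LYP-D3(BJ)/def2-SVP in the gas phase that comes to 40.8 kcal/mol. Likewise, going from electronic energy to free energy (low modes after Grimme, 1 M) at B3LYP-D3(BJ)/def2-SVP in the gas phase raises the barrier, counted from the separated molecules, by 8.7 kcal/mol.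

The geometries now stay as they are, and only the level of the energy varies. With the saddle point and the minima on both sides kept as optimised at B3LYP-D3(BJ)/def2-SVP, the barrier in electronic energy above the separated molecules in the gas phase comes to 20.8 kcal/mol at B3LYP-D3(BJ)/def2-SVP, 26.7 kcal/mol at B3LYP-D3(BJ)/def2-TZVP, 29.4 kcal/mol at M06-2X/6-31G(d), 30.0 kcal/mol at ωB97X-D/def2-TZVP and 32.1 kcal/mol at ωB97M-V/def2-TZVP. Against the geometry's own level, in electronic energy in the gas phase, the change from B3LYP-D3(BJ)/def2-SVP to B3LYP-D3(BJ)/def2-TZVP//B3LYP-D3(BJ)/def2-SVP raises the barrier, counted from the separated molecules, by 5.9 kcal/mol. Likewise, in electronic energy in the gas phase, the change from B3LYP-D3(BJ)/def2-SVP to M06-2X/6-31G(d)//B3LYP-D3(BJ)/def2-SVP raises the barrier, counted from the separated molecules, by 8.6 kcal/mol. Again, in electronic energy in the gas phase, the change from B3LYP-D3(BJ)/def2-SVP to ωB97X-D/def2-TZVP//B3LYP-D3(BJ)/def2-SVP raises the barrier, counted from the separated molecules, by 9.2 kcal/mol.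

Last comes the continuum medium. Going from the gas phase to a conductor-like polarizable continuum model of acetonitrile at B3LYP-D3(BJ)/def2-SVP, in electronic energy, raises the barrier, counted from the separated molecules, by 1.2 kcal/mol. With the other model of that solvent, going from the gas phase to the SMD (solvation model based on density) continuum model of acetonitrile at B3LYP-D3(BJ)/def2-SVP, in electronic energy, moves the barrier, counted from the separated molecules, by 0.4 kcal/mol, which counts as about the same. For the second solvent, going from the gas phase to a conductor-like polarizable continuum model of toluene at B3LYP-D3(BJ)/def2-SVP, in electronic energy, moves the barrier, counted from the separated molecules, by 0.8 kcal/mol, which counts as about the same. With its other model, going from the gas phase to the SMD (solvation model based on density) continuum model of toluene at B3LYP-D3(BJ)/def2-SVP, in electronic energy, moves the barrier, counted from the separated molecules, by 0.1 kcal/mol, which counts as about the same.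

The step ends with a 4.7 kcal/mol reaction energy in electronic energy between the minima at the two ends of the path at ωB97M-V/def2-TZVP//B3LYP-D3(BJ)/def2-SVP in the gas phase. The same path shows a 5.6 kcal/mol reaction energy in electronic energy between the minima at the two ends of the path at B3LYP-D3(BJ)/def2-SVP in the gas phase.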